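`O=C1CC[N+:1](=[CH2:9])[N-:8]1.C[C:7]#[C:2]CO`

The bonds to be made and altered, C9-C2, N8-C7, C9-N1 and C2-C7, run between the labelled atoms of `O=C1CC[N+:1](=[CH2:9])[N-:8]1.C[C:7]#[C:2]CO>>C[C:7]1=[C:2](CO)[CH2:9][N:1]2CCC(=O)[N:8]21`. As drawn, from left to right, this step is a 1,3-dipolar cycloaddition of an azomethine imine to an alkyne. The first molecule is a five-membered ring of two adjacent nitrogens, two methylene carbons and a carbonyl carbon. N1 carries the formal positive charge and a double bond to the exocyclic methylene carbon C9; N8 carries the formal negative charge and is bonded to the carbonyl carbon. The second molecule is an open-chain alkyne with an internal triple bond: C7 bears a methyl group and C2 a hydroxymethyl group. C9-C2 forms between the methylene end and the alkyne carbon with the hydroxymethyl group, and N8-C7 forms between the anionic nitrogen and the alkyne carbon with the methyl group. C9-N1 drops to a single bond, C2-C7 drops to a double bond, and the product carries no formal charges. The new five-membered ring holds C9, N1, N8, C7 and C2, and it shares the nitrogen-nitrogen edge with the original ring. The structures are the gas-phase ones throughout, and a solvent model is laid on them in single-point calculations; the barriers told here are electronic energies, all at B3LYP-D3(BJ)/def2-SVP; each barrier stands above the separated molecules. The barrier of this step is 3.0 kcal/mol in the gas phase, 9.1 kcal/mol in a conductor-like polarizable continuum model of acetonitrile: the change of medium shifts the barrier by +6.1 kcal/mol. Looking at all 187 counted steps of this class, the median of the shifts is +3.1 kcal/mol, and +1.7 kcal/mol to +5.7 kcal/mol is the span of eight in ten; this step, itself counted, lies above that span. With a further step of the class in view, to get the barrier in the conductor-like model of acetonitrile, add 3.1 kcal/mol to the one in the gas phase, plus or minus 2.6 kcal/mol, the farthest that the span runs from its median; the margin is as wide as the shift scatters in the class and says nothing of a model's accuracy; with 2.6 kcal/mol of margin on 3.1 kcal/mol, eight cases of ten share the sign of the shift, while its size runs from +1.7 kcal/mol to +5.7 kcal/mol. Worked through for this step, 3.0 kcal/mol plus 3.1 kcal/mol equals 6.1 kcal/mol; the calculation in the conductor-like model of acetonitrile gives 9.1 kcal/mol, a distance of 3.0 kcal/mol, outside the margin; the barrier in the gas phase, left as it is, lies 6.1 kcal/mol from the value computed in the conductor-like model of acetonitrile.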